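The bonds to be made and broken in `O=[C:9]=[CH:2]F.CC(C)OC[CH:7]=[O:5]>>CC(C)OC[C@@H:7]1[C@H:2](F)[C:9](=O)[O:5]1` all sit on four atoms: C2, C9, C7 and O5. As drawn, from left to right, this step is a [2+2] cycloaddition of a ketene with a carbonyl compound to a beta-lactone.

The ketene partner is fluoroketene, `O=[C:9]=[CH:2]F`. C9 is its central carbon, double-bonded on one side to an oxygen that carries no label and on the other side to C2. C2 is the end carbon and bears one fluorine and one hydrogen. The carbonyl partner is an aldehyde, `CC(C)OC[CH:7]=[O:5]`. C7 is the aldehyde carbon, double-bonded to O5 and carrying one hydrogen. Its remaining substituent is a methylene group, and that methylene is joined to the oxygen of an isopropyl ether. The ether oxygen and the isopropyl group keep the bonds they have in the drawing, and so does the unlabelled oxygen on C9.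

Two bonds form. C2-C7 is a new carbon-carbon bond, joining the fluorine-bearing end of the ketene to the aldehyde carbon. C9-O5 is a new carbon-oxygen bond, joining the central ketene carbon to the aldehyde oxygen. Two drawn double bonds change as well: C2-C9 drops to a single bond, and C7-O5 drops to a single bond.

What is new in the product, `CC(C)OC[C@H:7]1[O:5][C:9](=O)[C@H:2]1F`, is a four-membered ring of C2, C9, O5 and C7. C9 is now the ring carbonyl carbon, C2 is a ring carbon with its fluorine and hydrogen, and C7 is a ring carbon with its hydrogen and the ether arm. C2 and C7 are both drawn as stereocentres.

Counted from the separated molecules; in this class two molecules meet at the saddle point; all at B3LYP-D3(BJ)/def2-SVP, geometries and harmonic frequencies too, as ideal gases at 298.15 K and 1 atm each. From electronic to Gibbs free energy a barrier adds three changes: zero-point energy, thermal enthalpy, and entropy times minus the temperature. The barrier goes from 6.9 kcal/mol in electronic energy to 21.9 kcal/mol in free energy: by +15.0 kcal/mol. The entropy term alone comes to +14.0 kcal/mol: at the saddle point two molecules move as one unit, and free motion has turned into vibration. 380 reactions counted for the class: a median correction of +14.2 kcal/mol, four in five between +13.6 kcal/mol and +15.1 kcal/mol; here it lies inside that range. What to try on a further reaction of the class: add 14.2 kcal/mol, allow a margin of 0.9 kcal/mol; at least four cases in five stayed inside that. For this reaction the sum is 21.1 kcal/mol, the computed barrier 21.9 kcal/mol: a gap of 0.8 kcal/mol, inside the margin.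

How often such an estimate holds was counted on some computed cases of the class; for further cases it may hold less often.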